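`COC(=O)[C:4]1=[CH:3][CH:8]=[CH:7]C1.CC(=O)OC[CH:5]=[O:9]`

Exam question: what does exchanging the methyl group on C4 of the diene for a methoxycarbonyl group do to the barrier and the transition state of its addition to an aldehyde?

In both reactions the aldehyde is the same molecule, `CC(=O)OC[CH:5]=[O:9]`, and its C5-O9 double bond is the part that reacts. In both, the diene is a five-membered ring with the double bonds C3-C4 and C7-C8, and a ring methylene carbon joins C4 to C7. The reaction of the methoxycarbonyl member is `COC(=O)[C:4]1=[CH:3][CH:8]=[CH:7]C1.CC(=O)OC[CH:5]=[O:9]>>COC(=O)[C@@:4]12C[C@@H:7]([CH:8]=[CH:3]1)[C@@H:5](COC(C)=O)[O:9]2`, and that of the methyl member is `C[C:4]1=[CH:3][CH:8]=[CH:7]C1.CC(=O)OC[CH:5]=[O:9]>>CC(=O)OC[C@H:5]1[C@@H:7]2C[C@@:4](C)([CH:3]=[CH:8]2)[O:9]1`.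

Reading the two drawings gives one set of changes. C7-C5 forms and C4-O9 forms, closing an oxygen bridge across the five-membered ring. C5-O9 drops to a single bond, C3-C4 and C7-C8 drop to single bonds, and C8-C3 rises to a double bond.

The one difference is the group on C4. That places it directly on an atom that gains a bond, and in the product C4 carries this group, the ring methylene carbon, C3 and O9. C7, at the other end of the diene, carries neither group.

Three questions are open. What does the exchange do to the barrier? What does it do to the two new bonds at the transition state? Where does each step end?

Energies come in here, and unless something else is named, barriers are counted from the separated molecules and given in electronic energy, in the gas phase, at ωB97M-V/def2-TZVP//B3LYP-D3(BJ)/def2-SVP. On the barrier, from the methyl member to the methoxycarbonyl member the barrier in electronic energy above the separated molecules at ωB97M-V/def2-TZVP//B3LYP-D3(BJ)/def2-SVP in the gas phase goes up by 5.6 kcal/mol, from 14.9 kcal/mol to 20.5 kcal/mol.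

Now the transition states. Each is endo, with C4, C3, C8, C7, C5 and O9 in a ring of six atoms, and that of the methoxycarbonyl member is also s-trans. The exchanged group stands on C4. The bond to ask about next is C4-O9, and beside it C7-C5. For what follows, the bond orders are of Wiberg's kind, in the IAO basis, at B3LYP-D3(BJ)/def2-SVP.

Which of the two new bonds has come further in each member? C7-C5 is further along than C4-O9 at the transition state of the methyl member, and at the transition state of the methoxycarbonyl member, C7-C5 is further along than C4-O9. Setting the members side by side, the two members are about the same in the mean share of their change in bond order that the two forming bonds have made, the share of its change in bond order that C7-C5 has made, the share of its change in bond order that C4-O9 has made and the synchronicity, all at the transition state. As for the position on the path, the transition state is central in both members.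

Where does each step end? The reaction energy in electronic energy between the separate, relaxed molecules of the two sides at ωB97M-V/def2-TZVP//B3LYP-D3(BJ)/def2-SVP in the gas phase for the methyl member, -16.3 kcal/mol, is lower than that for the methoxycarbonyl member, -9.2 kcal/mol.

Finally, for the barriers taken on the geometries' own footing, the barrier in electronic energy above the separated molecules at B3LYP-D3(BJ)/def2-SVP in the gas phase for the methyl member, 11.4 kcal/mol, is lower than that for the methoxycarbonyl member, 16.6 kcal/mol.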